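At the reactant end of the path stand two molecules, `C[N-][N+]#Cc1ccccc1` and `CC#CC=O`, and the step to be followed is `C[N-:2][N+:8]#[C:3]c1ccccc1.C[C:1]#[C:5]C=O>>C[n:2]1[n:8][c:3](-c2ccccc2)[c:5](C=O)[c:1]1C`.

The step drawn here, read from left to right, is a 1,3-dipolar cycloaddition of a nitrile imine to an alkyne.

Read the first molecule from its methyl group inward. That group is bonded to N2, which carries the formal negative charge. N2 is joined to N8, which carries the formal positive charge; N8 is joined by a triple bond to C3, and C3 bears the phenyl ring. In the second molecule a triple bond joins C1 to C5: C1 bears a methyl group and C5 the aldehyde group.

On the left of the arrow, N2 and C1 belong to different molecules, and so do C3 and C5. On the right, one five-membered ring holds all five of these atoms. Counting round it, N2 is joined to N8, N8 to C3, C3 to C5, C5 to C1, and C1 to N2. Two bonds form, C3-C5 and N2-C1. N8-N2, C3-N8 and C5-C1 are present on both sides of the arrow and stay inside the ring. The substituents keep their places: the methyl groups remain on N2 and C1, the phenyl ring on C3 and the aldehyde group on C5, all of them outside the new ring.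

Here the level is B3LYP-D3(BJ)/def2-SVP in the gas phase, energies are told in electronic energy and a barrier is measured from the complex of the two partners, save where something else is named. Throughout, charges are IAO charges and bond orders are Wiberg bond orders in the IAO basis.

The atoms to watch are N2 and C1, and with them C3 and C5, the two pairs that are unbonded on the left of the arrow. In the calculation, at 2% of the stretch of the path in which the bonds change, the electronic energy at B3LYP-D3(BJ)/def2-SVP in the gas phase is 5.4 kcal/mol above the complex of the two partners, with C3-C5 at 2.73 Å (bond order 0.05), N2-C1 at 2.48 Å (0.11).

Where on the way between the two ends does the transition state lie? 24% of the stretch of the path in which the bonds change lies before the transition state.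

How far have the bond changes come at that transition state? Judged by how far the bond changes have come at the transition state, 16% on average (under 40% early, over 60% late), the transition state is early; the per cent of the stretch says where it lies on the way, which is another measure.

And how high does the transition state stand? The calculation gives a barrier of 8.3 kcal/mol above the complex of the two partners, in electronic energy at B3LYP-D3(BJ)/def2-SVP in the gas phase. Beside it stands a barrier of 9.3 kcal/mol above the complex of the two partners, in electronic energy at ωB97M-V/def2-TZVP//B3LYP-D3(BJ)/def2-SVP in the gas phase.

Along the path the bonds change in one stage.

The bonds to read next are C3-C5 and N2-C1. At 97% of the stretch of the path in which the bonds change, the electronic energy at B3LYP-D3(BJ)/def2-SVP in the gas phase is 74.8 kcal/mol below the complex of the two partners, with C3-C5 at 1.52 Å (bond order 1.17), N2-C1 at 1.40 Å (1.19).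

At 97% of that stretch the path is not yet at its end: the energy there lies 31.7 kcal/mol above the minimum at the product end of the path. Computed over the whole path, the step has a -106.5 kcal/mol reaction energy between the minima at the two ends of the path, in electronic energy at B3LYP-D3(BJ)/def2-SVP in the gas phase.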